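Start with what sits on the six reacting carbons of `CC(=O)N/[CH:6]=[CH:2]/[CH2:1][CH2:9]/[CH:5]=[CH:7]/C`. C6 is an alkene carbon that carries the nitrogen of an acetamide group. C7, at the other end of the chain, is an alkene carbon that carries a methyl group. Between the two double bonds lie the two methylene carbons C1 and C9, joined to each other by a single bond. In the product `CC(=O)N[C@@H:6]([C@H:7](C)[CH:5]=[CH2:9])[CH:2]=[CH2:1]` the ends of the chain are tied to each other and the middle is cut. C7-C6 forms and C9-C1 breaks. C2-C6 drops to a single bond, and so does C7-C5. C1-C2 rises to a double bond, and C5-C9 does likewise. Both alkenes of the product are vinyl groups, and C6 and C7 are now neighbouring stereocentres. The reacting atoms form a ring of six atoms at the transition state, in a chair shape.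

What would one expect from the drawings alone? The forecaster reasoned that the nitrogen on C6 feeds electron density toward the new bond. It expected this to bring the barrier somewhat below that of the plain hydrocarbon diene. The forecaster thought that the methyl group on C7 would add next to nothing. The forecaster argued that swapping two internal alkenes for two terminal ones should leave the step about thermoneutral, so the transition state should be central. Since the nitrogen stands at an end of the new bond, the forecaster expected C7-C6 to change before C9-C1. The forecaster pictured one continuous event over one saddle, and it expected no intermediate on the way.

Now the path itself, from the diene end to the product end. Two conventions come first: unless something else is named, an energy here is an electronic energy at B3LYP-D3(BJ)/def2-SVP in the gas phase, and a barrier is counted from the minimum at the reactant end of the path. Also, by bond order is meant the Wiberg bond order in the IAO basis.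

The things to watch are the gap between C6 and C7 and the bond between the two methylene carbons. On the way up, 27% into the stretch of the path in which the bonds change, the electronic energy at B3LYP-D3(BJ)/def2-SVP in the gas phase stands at 28.5 kcal/mol above the minimum at the reactant end of the path; C7-C6 is 2.35 Å long (bond order 0.18), C9-C1 is 1.97 Å long (0.70). The next thing to look for is the top of the hill. The calculation places it plainly: the transition state comes at 50% of the stretch of the path in which the bonds change. On where that saddle sits, the blind forecast that the transition state would be central holds: judged by how far the bond changes have come, the transition state is central.

How high is the top? The path shows a barrier in electronic energy above the minimum at the reactant end of the path at B3LYP-D3(BJ)/def2-SVP in the gas phase that comes to 35.5 kcal/mol. A single-point energy on the same geometries yields a barrier in electronic energy above the minimum at the reactant end of the path at ωB97M-V/def2-TZVP//B3LYP-D3(BJ)/def2-SVP in the gas phase that comes to 40.3 kcal/mol. As for the height, the blind forecast of 28.0 kcal/mol for the barrier in electronic energy above the minimum at the reactant end of the path at B3LYP-D3(BJ)/def2-SVP in the gas phase lies 7.5 kcal/mol under the calculated value.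

Past the saddle, look at the same two distances again close to the product end. There, 96% into the stretch of the path in which the bonds change, the electronic energy at B3LYP-D3(BJ)/def2-SVP in the gas phase stands at 18.3 kcal/mol above the minimum at the reactant end of the path; C7-C6 is 1.65 Å long (bond order 0.89), C9-C1 is 2.64 Å long (0.05).

Two questions remain: does the path run through in one go, and which of the two bonds moves ahead of the other? The blind forecast that the path would run in one stage holds: along the path the bonds change in one stage. For the two sigma bonds the computed halfway marks are these: C9-C1 is half changed at 42% of the stretch of the path in which the bonds change, and C7-C6 is half changed at 54% of that stretch. Regarding the sequence, the blind forecast that C7-C6 would change before C9-C1 along the path has the numbers leaning against it: they put C9-C1 ahead, though not by enough on every measure for a firm call.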